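Look at the reactant as drawn, `[C-:8]#[N+:7][c:6]1ccc(C[Si](C)(C)C)cc1`. Ring carbon C6 carries N7, and N7 is triply bonded to the terminal carbon C8, with the formal positive charge on N7 and the formal negative charge on C8. Opposite C6 on the ring, in the para position, you find a trimethylsilylmethyl group. Now compare the product, `C[Si](C)(C)Cc1cc[c:6]([C:8]#[N:7])cc1`: C6-N7 breaks, and C6-C8 forms.

The step drawn here, read from left to right, is a rearrangement of an isocyanide to a nitrile.

What would you expect from the structures alone? The forecaster pictured C6 bridging N7 and C8 in the transition state, with partial positive character on C6. It reasoned that this bridging would cost energy, on the mistaken premise that a nitrogen lone pair would have to be redeployed; the isocyanide as drawn has its lone pair on C8, not on N7. The para group should donate electrons weakly and stabilise that carbon a touch. The forecaster judged the effect of so remote a group to be small.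

And the energy of the whole step? The forecaster reasoned that the nitrile bonding should be stronger than the dipolar isocyanide arrangement. It expected the step to run downhill, and it thought the para group would hardly alter that.

Time for numbers, and first for a convention. Unless something else is named, an energy here is an electronic energy at ωB97M-V/def2-TZVP on geometries from B3LYP-D3(BJ)/def2-SVP in the gas phase, and a barrier is counted from the reactant at its lowest located minimum.

How high is the saddle point, then? The calculation arrives at a barrier in electronic energy above the reactant at its lowest located minimum at ωB97M-V/def2-TZVP//B3LYP-D3(BJ)/def2-SVP in the gas phase that comes to 36.9 kcal/mol. The blind forecast of 37.0 kcal/mol for the barrier in electronic energy above the reactant at its lowest located minimum at ωB97M-V/def2-TZVP//B3LYP-D3(BJ)/def2-SVP in the gas phase lies 0.1 kcal/mol over the calculated value and counts as a hit.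

That figure is bare electronic energy, so what happens as you go through the other kinds? Zero-point energy brings you to a barrier in electronic energy with zero-point energy above the reactant at its lowest located minimum at ωB97M-V/def2-TZVP//B3LYP-D3(BJ)/def2-SVP in the gas phase that comes to 35.3 kcal/mol. Move on to enthalpy and you reach a barrier in enthalpy above the reactant at its lowest located minimum at ωB97M-V/def2-TZVP//B3LYP-D3(BJ)/def2-SVP in the gas phase that comes to 35.2 kcal/mol. Free energy then gives a barrier in free energy (harmonic, 1 atm) above the reactant at its lowest located minimum at ωB97M-V/def2-TZVP//B3LYP-D3(BJ)/def2-SVP in the gas phase that comes to 35.5 kcal/mol.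

The treatment of low modes after Grimme places each vibration's entropy between that of a harmonic oscillator and that of a free rotor, the softer the vibration the closer to the rotor, and it leaves zero-point energy and enthalpy harmonic. With it you have a barrier in free energy (low modes after Grimme, 1 atm) above the reactant at its lowest located minimum at ωB97M-V/def2-TZVP//B3LYP-D3(BJ)/def2-SVP in the gas phase that comes to 35.4 kcal/mol.

What about the standard state? Switching it in the harmonic treatment gives a barrier in free energy (harmonic, 1 M) above the reactant at its lowest located minimum at ωB97M-V/def2-TZVP//B3LYP-D3(BJ)/def2-SVP in the gas phase that comes to 35.5 kcal/mol. Switching it with the low modes treated after Grimme gives a barrier in free energy (low modes after Grimme, 1 M) above the reactant at its lowest located minimum at ωB97M-V/def2-TZVP//B3LYP-D3(BJ)/def2-SVP in the gas phase that comes to 35.4 kcal/mol.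

Now turn from the saddle point to the two ends of the step. Between reactant and product, the calculation has a reaction energy of -20.2 kcal/mol in electronic energy between the separate, relaxed molecules of the two sides at ωB97M-V/def2-TZVP//B3LYP-D3(BJ)/def2-SVP in the gas phase. The blind forecast of -22.0 kcal/mol for the reaction energy in electronic energy between the separate, relaxed molecules of the two sides at ωB97M-V/def2-TZVP//B3LYP-D3(BJ)/def2-SVP in the gas phase lies 1.8 kcal/mol under the calculated value and counts as a hit.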